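The bonds to make and break can be read from `[C-:8]#[O+:9].CC(=O)[C:6](=O)[NH:1]O>>CC(=O)[C:6](=O)[C:8](=[O:9])[NH:1]O`: C8-C6 and N1-C8 form, and N1-C6 breaks. This step is classed by the bonds that change in it: a carbon-carbon bond forms, a carbon-nitrogen bond forms, a carbon-nitrogen bond breaks and a carbon-oxygen triple bond becomes a double bond; the other members are steps that start from two molecules, taken from a public data set and computed anew, that share this pattern. The class takes in which changing bonds share an atom and leaves out all else in a structure; in size the members go up to 10 non-hydrogen atoms.

One partner is carbon monoxide, `[C-:8]#[O+:9]`, two atoms joined by a triple bond, with the formal negative charge on C8 and the formal positive charge on O9. The other partner, `CC(=O)[C:6](=O)[NH:1]O`, is a small open-chain hydroxamic acid. Its C6 is an amide carbonyl carbon: it carries a doubly bonded oxygen and an acetyl group, and its third bond goes to N1. N1 carries one hydrogen and a hydroxyl group. At the saddle point, three of the four labelled atoms form a ring, and the remaining labelled atom lies outside it. What is new in the product, `CC(=O)[C:6](=O)[C:8](=[O:9])[NH:1]O`, is a carbonyl carbon, C8, set between C6 and N1: C6 now bears C8 where it bore N1, and C8 carries O9 by a double bond, with both formal charges gone. The new carbon-carbon bond gives a row of three adjacent carbonyl groups: the acetyl carbonyl, the one at C6 and the one at C8.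

The geometries come from B3LYP-D3(BJ)/def2-SVP; the barriers, electronic energies in the gas phase, count from the separated molecules. This step's barrier is 57.6 kcal/mol at M06-2X/def2-TZVP and 57.5 kcal/mol at ωB97M-V/def2-TZVP: it moves by -0.1 kcal/mol. In its class, 68 steps computed alike, the same change comes to +0.5 kcal/mol in the median and to between -0.4 kcal/mol and +1.3 kcal/mol in eight of ten: this step lies inside that span. A small median move, +0.5 kcal/mol: the allowance is what to mind; take the barrier at M06-2X/def2-TZVP of a next step computed alike and add the median of its class; the barrier at ωB97M-V/def2-TZVP should lie within 0.9 kcal/mol of that: in the class itself that held for eight of ten or more of the steps. If nothing is added, this step's barrier at M06-2X/def2-TZVP is 0.1 kcal/mol off the one at ωB97M-V/def2-TZVP; adding the median gives 58.1 kcal/mol and leaves 0.6 kcal/mol: within the allowance; here the barrier at M06-2X/def2-TZVP taken as it is lies nearer than the sum. This step belongs to the 68 steps counted.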